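Both paths start from one molecule, `Br/[CH:2]=[CH:4]/[O:1][CH2:9][CH:6]=[CH2:7]`. Oxygen O1 links two carbon chains: on one side stands C4, doubly bonded to C2, and C2 carries the bromine; on the other side stands C9, joined to C6, and C6 is doubly bonded to C7. These six atoms form an open chain with C2 and C7 at its ends. The boat path is written `Br/[CH:2]=[CH:4]/[O:1][CH2:9][CH:6]=[CH2:7]>>Br[C@H:2]([CH2:7][CH:6]=[CH2:9])[CH:4]=[O:1]`. Across it, C2-C7 forms and O1-C9 breaks. C4-O1 rises to a double bond, C9-C6 rises to a double bond, C2-C4 drops to a single bond and C6-C7 drops to a single bond. The chair path changes the very same bonds. What differs between the two is the shape of the ring that the six reacting atoms form at the transition state: a boat on one path, a chair on the other. The products are drawn as mirror images: the boat path ends in `[CH2:9]=[CH:6][CH2:7][C@@H:2](Br)[CH:4]=[O:1]`, the chair path in `[CH2:9]=[CH:6][CH2:7][C@H:2](Br)[CH:4]=[O:1]`, with opposite configuration at C2. The hand drawn is arbitrary, as each path gives both enantiomers.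

Three questions stand open. How far have the bonds come at each transition state? How high is the barrier on each path, over the shared starting point? And what separates the two transition states?

The bond changes come into view at the two saddle points. For this part of the discussion, the bond orders are of Wiberg's kind, in the IAO basis, at B3LYP-D3(BJ)/def2-SVP. The two bonds to watch are the one that forms and the one that breaks: which of C2-C7 and O1-C9 has gone further in each shape? Take the boat: at the boat transition state, C2-C7 is less advanced than O1-C9. Turning to the chair, O1-C9 is further along than C2-C7 at the chair transition state. Where does each transition state stand along its path? The transition state is central in both paths.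

Energies are the next matter. The level is ωB97M-V/def2-TZVP//B3LYP-D3(BJ)/def2-SVP in the gas phase and the energies are given in electronic energy, unless something else is named; a barrier is counted from the reactant at its lowest located minimum. With both shapes reached from the same molecule, the two barriers can be set side by side: from the boat path to the chair path the barrier in electronic energy above the reactant at its lowest located minimum at ωB97M-V/def2-TZVP//B3LYP-D3(BJ)/def2-SVP in the gas phase goes down by 5.3 kcal/mol, from 36.0 kcal/mol to 30.7 kcal/mol. The chair path is favoured over the boat path, of the paths computed.

Do the two products part in energy as well? In the calculation, the reaction energy in electronic energy between the separate, relaxed molecules of the two sides at ωB97M-V/def2-TZVP//B3LYP-D3(BJ)/def2-SVP in the gas phase on the boat path, -19.5 kcal/mol, and that on the chair path, -19.5 kcal/mol, are about the same.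

What then separates the two transition states? Part of the answer is what they share: the two paths are about the same in the mean share of their change in bond order that the two forming and breaking bonds have made and the share of its change in bond order that C2-C7 has made, all at the transition state. The breaking bond comes next: the share of its change in bond order that O1-C9 has made at the chair transition state, 54%, is smaller than that at the boat transition state, 60%. How evenly are the bond changes spread across each saddle point? The synchronicity at the boat transition state, 0.60, is smaller than that at the chair transition state, 0.71.

The final comparison returns to the barriers. What do they come to at the level that supplied the geometries? The barrier in electronic energy above the reactant at its lowest located minimum at B3LYP-D3(BJ)/def2-SVP in the gas phase on the boat path, 29.8 kcal/mol, is higher than that on the chair path, 25.7 kcal/mol.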